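In `[N-:4]=[N+:3]=[O:7].C/[CH:2]=[CH:5]/OC(F)(F)F>>C[C@@H:2]1[N:4]=[N:3][O:7][C@H:5]1OC(F)(F)F`, the alkene carbon C2 carries a methyl group, and the other alkene carbon, C5, carries a trifluoromethoxy group through that group's oxygen; each of these two carbons also carries one hydrogen. In `[N-:4]=[N+:3]=[O:7]` the chain runs N4, N3, O7, with the formal negative charge on the end atom N4, the formal positive charge on the middle atom N3, and no formal charge on the end atom O7. As drawn, from left to right, this step is a 1,3-dipolar cycloaddition of nitrous oxide to an alkene. Two bonds form: O7-C5 joins the oxygen of the chain to the carbon that bears the trifluoromethoxy group, and N4-C2 joins the nitrogen end of the chain to the carbon that bears the methyl group. In `C[C@@H:2]1[N:4]=[N:3][O:7][C@H:5]1OC(F)(F)F` these two new bonds close a ring of five atoms: C2, N4, N3, O7 and C5. As drawn, O7-N3 drops to a single bond and C5-C2 drops to a single bond, while the methyl group stays on C2 and the trifluoromethoxy group stays on C5.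

The saddle point between these two sides, where the reacting atoms form a ring of five atoms, and the minima on both sides were optimised at B3LYP-D3(BJ)/def2-SVP. Every other level here is a single point on those structures. How high is the barrier to this ring closure at each level, and what does a change of level do to the number? Unless something else is named, an energy here is an electronic energy at B3LYP-D3(BJ)/def2-SVP in the gas phase and a barrier is counted from the separated molecules.

For the first of the three single-point levels, with B3LYP-D3(BJ)/def2-SVP as the reference, M06-2X/def2-TZVP//B3LYP-D3(BJ)/def2-SVP gives a barrier, counted from the separated molecules, that is 8.2 kcal/mol higher, in electronic energy in the gas phase. For the second, which keeps that basis set under another functional, with B3LYP-D3(BJ)/def2-SVP as the reference, PBE0-D3(BJ)/def2-TZVP//B3LYP-D3(BJ)/def2-SVP gives a barrier, counted from the separated molecules, that is 3.4 kcal/mol higher, in electronic energy in the gas phase. For the third, with another functional and another basis set, with B3LYP-D3(BJ)/def2-SVP as the reference, ωB97X-D/6-311+G(d,p)//B3LYP-D3(BJ)/def2-SVP gives a barrier, counted from the separated molecules, that is 5.5 kcal/mol higher, in electronic energy in the gas phase.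

With the shifts in hand, the barriers themselves come next, in the same order of levels. Keeping the structures of the saddle point and of the minima on both sides as B3LYP-D3(BJ)/def2-SVP gave them, the barrier in electronic energy above the separated molecules in the gas phase is 25.9 kcal/mol at B3LYP-D3(BJ)/def2-SVP, 34.1 kcal/mol at M06-2X/def2-TZVP, 29.3 kcal/mol at PBE0-D3(BJ)/def2-TZVP and 31.4 kcal/mol at ωB97X-D/6-311+G(d,p).

How much energy separates the two sides of the step? The level of the geometry yields a reaction energy of -11.6 kcal/mol between the separate, relaxed molecules of the two sides, in electronic energy at B3LYP-D3(BJ)/def2-SVP in the gas phase. The first single point yields a reaction energy of -14.4 kcal/mol between the separate, relaxed molecules of the two sides, in electronic energy at M06-2X/def2-TZVP//B3LYP-D3(BJ)/def2-SVP in the gas phase. The second yields a reaction energy of -14.7 kcal/mol between the separate, relaxed molecules of the two sides, in electronic energy at PBE0-D3(BJ)/def2-TZVP//B3LYP-D3(BJ)/def2-SVP in the gas phase. The third yields a reaction energy of -15.0 kcal/mol between the separate, relaxed molecules of the two sides, in electronic energy at ωB97X-D/6-311+G(d,p)//B3LYP-D3(BJ)/def2-SVP in the gas phase.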